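Read the groups at the reacting atoms straight off the drawing: `CCC[N:1]1[CH2:5][CH2:9][C:3]1=O>>CCC[N:1]=[C:3]=O.[CH2:5]=[CH2:9]`. As drawn, from left to right, this step is a [2+2] cycloreversion of a beta-lactam to an alkene and an isocyanate. What sits on N1? A propyl group, and N1 is also joined to C5 and to C3. What sits on C3? A carbonyl oxygen, and its other neighbours in the ring are N1 and C9. C5 and C9 are methylene carbons, each with two hydrogens and no substituent. You are looking at a four-membered ring, with the atoms running N1, C5, C9, C3 and back to N1. Which bonds change? C9-C3 breaks and C5-N1 breaks. What is new on the right? C9-C5 rises to a double bond, and you have the alkene. N1-C3 rises to a double bond, and you have the isocyanate, where C3 now bears two double bonds, one to N1 and one to oxygen, and N1 bears the propyl group and C3 alone.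

One level throughout, B3LYP-D3(BJ)/def2-SVP, geometries and harmonic frequencies included; 298.15 K, an ideal gas at 1 atm; in this class one molecule passes through the saddle point; each barrier is taken from the reactant at its lowest located minimum. To the electronic barrier are added the changes in zero-point energy and thermal enthalpy and the entropy term, which is minus the temperature times the change in entropy. In electronic energy the barrier is 59.3 kcal/mol, in free energy 55.1 kcal/mol: this step's correction comes to -4.2 kcal/mol. Taken alone the entropy term amounts to -1.3 kcal/mol; with one molecule, translation is kept and rotation nearly so, and what changes is vibration. 46 of this class's steps give a median correction of -3.9 kcal/mol; their middle four fifths span -4.8 kcal/mol to -2.3 kcal/mol; the step told here lies inside that range. Take 3.9 kcal/mol off a further step's electronic barrier to estimate its barrier in free energy; of the class's counted steps at least four in five lay within the margin, 1.6 kcal/mol. 59.3 kcal/mol less 3.9 kcal/mol leaves 55.4 kcal/mol; computed: 55.1 kcal/mol; the gap, 0.3 kcal/mol, lies inside the margin.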